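`[CH2:2]=[N+:5]=[N-:1].C[C:7]#[C:6]CO>>C[C:7]1=[C:6](CO)[N:1]=[N:5][CH2:2]1`

`CC(=O)[CH:2]=[N+:5]=[N-:1].C[C:7]#[C:6]CO>>CC(=O)[C@H:2]1[N:5]=[N:1][C:6](CO)=[C:7]1C`

The two reactions shown share their class: either one, taken from left to right as drawn, is a 1,3-dipolar cycloaddition of a diazo compound to an alkyne.

Same in both: the alkyne on the left, with a methyl group on C7 and a hydroxymethyl group on C6, and the same set of bond changes, noted once here. Left-hand side of the hydrogen member: that alkyne plus the diazo compound with two hydrogens on C2, the chain running C2, N5, N1, with a formal plus charge on N5 and a formal minus charge on N1. Left-hand side of the acetyl member: the alkyne plus the diazo compound with one hydrogen and an acetyl group on C2. Right-hand side of each: one neutral molecule built on a five-membered ring of C2, N5, N1, C6 and C7. New on the right: C2-C7 and N1-C6, both single bonds. Nothing breaks outright. C2-N5 drops to a single bond, and C7-C6 goes from triple to double. The formal charges on N5 and N1 are gone. The one changed group: a hydrogen on C2 in the hydrogen member, an acetyl group on C2 in the acetyl member. On both sides it sits directly on C2, an atom whose bonds change, and in the ring C2 lies between N5 and C7.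

Two reaction energies within 1.0 kcal/mol of each other are too close to call; otherwise the more negative one is named as the lower; one definition serves both members: right-hand side less left-hand side, taken between the separate, relaxed molecules of the two sides; the four reaction energies are electronic energies, computed for the gas phase; structures are not part of the comparison: reactants and products are those optimised at B3LYP-D3(BJ)/def2-SVP for both levels.

For the reaction energy at M06-2X/def2-TZVP the calculation returns -52.5 kcal/mol for the hydrogen member and -44.6 kcal/mol for the acetyl member; the difference comes to 7.9 kcal/mol, and the lower value belongs to the hydrogen member.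

At ωB97M-V/def2-TZVP the hydrogen member shows a reaction energy of -57.4 kcal/mol, the acetyl member one of -50.3 kcal/mol; the two differ by 7.1 kcal/mol, with the hydrogen member the lower.

The difference, the acetyl member's reaction energy less the hydrogen member's, is itself a reaction energy: that of a formal exchange, the acetyl member's reaction run forwards and the hydrogen member's run backwards.

The shifts from M06-2X/def2-TZVP to ωB97M-V/def2-TZVP are -4.9 kcal/mol (the hydrogen member) and -5.7 kcal/mol (the acetyl member): the difference goes from +7.9 kcal/mol to +7.1 kcal/mol, a change of 0.8 kcal/mol.

In this class, where 566 pairs of 491 reactions are counted, 0.4 kcal/mol is the median size of a difference's change, 5.2 kcal/mol that of a reaction energy's shift; in eight pairs out of ten the change is 0.7 kcal/mol or less; a lower member is named at M06-2X/def2-TZVP in 446 pairs; at ωB97M-V/def2-TZVP that member stays lower in 436, gives way in none, and the call is too close in 10; this pair is one of the pairs counted for the class.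

For one more pair from the class, no correction is applied: the difference at M06-2X/def2-TZVP is taken over at ωB97M-V/def2-TZVP, and eight times out of ten that misses by 0.7 kcal/mol or less; of the 446 ranked pairs the ranking survives in 436; single reaction energies are shifted at least twice as much, 5.2 kcal/mol against 0.4 kcal/mol in the median; the accuracy of either level is not what these counts test.

This pair's own difference changes by 0.8 kcal/mol between the two settings, outside the rule's 0.7 kcal/mol; the ranking is the same both times: the hydrogen member lies lower at M06-2X/def2-TZVP and at ωB97M-V/def2-TZVP.

How often such an estimate holds was counted on some computed cases of the class; for further cases it may hold less often.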